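One bond has to be made and one has to be broken in `CCOC/[C:8]([CH2:6]OCC)=[O+:5]/[O-:2]>>CCOC/[C:8](=[CH:6]\OCC)[O:5][OH:2]`: H6-O2 forms and H6-C6 breaks. The step drawn here, read from left to right, is a 1,4-shift of a hydrogen from the syn alkyl group of a carbonyl oxide to its end oxygen.

The left side is a carbonyl oxide. C8 is its carbon, double-bonded as drawn to O5, and O5 in turn carries O2. The formal charges sit on that pair of oxygens: plus on O5, minus on O2. C8 carries two alkyl groups, and both are ethoxymethyl groups, each a methylene carbon with an ethoxy group on it. One of those methylene carbons is C6, the carbon that gives up H6. The other is unlabelled and stands unchanged on C8 on both sides of the arrow.

Follow the hydrogen along the chain of atoms. Starting at C6, the chain runs through C8 and O5 to O2, and H6 passes from the carbon at one end to the oxygen at the other. C6 enters with two hydrogens and its ethoxy group, and it comes out with one hydrogen and that ethoxy group. O2 enters as a terminal oxygen with a formal negative charge and comes out bearing H6.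

The remaining change lies in the bonds between the heavy atoms. C8-O5 drops to a single bond. C6-C8 rises to a double bond. O5 and O2 stay joined on both sides, and the right side carries no formal charges. The product is a neutral vinyl hydroperoxide: C8 holds the hydroperoxide group through O5, keeps its ethoxymethyl group, and has its double bond to C6. C6 is a doubly bonded carbon with an ethoxy group directly on it, so the product is also an enol ether.

Around the reacting atoms, then, an ethoxy group sits on C6, the other ethoxymethyl group sits on C8, and O2 is bonded to O5 alone until H6 arrives.

At B3LYP-D3(BJ)/def2-SVP in the gas phase: electronic energies, counted from the minimum at the reactant end of the path; a bond's progress is the share made of its change in Wiberg bond order between the path's two ends. The barrier comes to 15.7 kcal/mol, the reaction energy to -17.6 kcal/mol. The saddle point has H6-O2 at 1.38 Å (bond order 0.36) and H6-C6 at 1.34 Å (bond order 0.49). 43%: so far, on the mean, the two forming and breaking bonds have come at the saddle point; over 54 steps of the class, computed alike, the median is 44%, and the middle eight tenths run from 42% to 48%: this step lies at the lower edge of that span, within a point of its end. Of these steps the half with a reaction energy of -17.3 kcal/mol or under has its saddle points at a median of 43%, the other half at 46%: 3 points apart, the more downhill half the less far along, but step by step the tie is weak (a correlation of +0.27 between reaction energy and progress; under +0.50): in this class the two halves do not part clearly; this step is of the more downhill half. Its class beside two others computed alike, in the order of their median reaction energies; each gives that median and the median of how far the bonds have come at the saddle points: 58 steps of the kind a 1,3-dipolar cycloaddition of an azomethine imine to an alkyne: -58.4 kcal/mol, 24%; this step's own class, 54 steps: -17.3 kcal/mol, 44%; 509 steps of the kind a Cope rearrangement: -2.0 kcal/mol, 49%. A next step of this step's class has 4 points to allow for around the class's median: eight of ten or more of its steps keep within that.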